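`COC(=O)[C:7]#[N+:9][N-:1]C.C[C@H](C(F)F)[CH:6]=[O:8]`

Five atoms make up the ring in which the bonds change: C7, N9 and N1 from one partner, C6 and O8 from the other. The reaction as drawn is `COC(=O)[C:7]#[N+:9][N-:1]C.C[C@H](C(F)F)[CH:6]=[O:8]>>COC(=O)[C:7]1=[N:9][N:1](C)[C@@H:6]([C@H](C)C(F)F)[O:8]1`. The step drawn here, read from left to right, is a 1,3-dipolar cycloaddition of a nitrile imine to a carbonyl group.

On the left, C7 carries the ester group and is drawn with a triple bond to N9, which bears a formal plus charge. N1 bears a formal minus charge and a methyl group. In the other partner, C6 carries one hydrogen and a branched chain that ends in a difluoromethyl group, and O8 is drawn with a double bond to C6.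

C7 and N1 are the two ends of the chain C7, N9, N1, and C6 and O8 are the two ends of the carbonyl group, so each end meets one end of the other partner. Two bonds form: C7-O8 and N1-C6. O8-C6 drops to a single bond. C7-N9 is drawn as a double bond on the right. N9 takes no new bond of its own. In the drawn product, O8 sits between C7 and C6, N1 sits between N9 and C6 and keeps its methyl group, and C6 is a new stereocentre.

The path can now be followed through the two pairs of atoms that meet, C7 with O8 and N1 with C6. Unless something else is named, an energy here is an electronic energy at B3LYP-D3(BJ)/def2-SVP in the gas phase and a barrier is counted from the complex of the two partners. The bond orders are of Wiberg's kind, in the IAO basis and the charges are IAO charges. The path runs in one stage.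

How do the pairs C7 and O8, and N1 and C6, stand on the climb? At 25% of the stretch of the path in which the bonds change, the electronic energy at B3LYP-D3(BJ)/def2-SVP in the gas phase is 9.9 kcal/mol above the complex of the two partners, with C7-O8 at 2.36 Å (bond order 0.09), N1-C6 at 2.36 Å (0.15).

Where does the transition state lie? The transition state is reached at 45% of the stretch of the path in which the bonds change.

How high does it stand? The calculation gives a 12.1 kcal/mol barrier at B3LYP-D3(BJ)/def2-SVP in the gas phase, in electronic energy, above the complex of the two partners. Beside it stands a 12.5 kcal/mol barrier at ωB97M-V/def2-TZVP//B3LYP-D3(BJ)/def2-SVP in the gas phase, in electronic energy, above the complex of the two partners.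

How far have the two forming bonds come at that point? Early or late is judged here by the bond orders: on average the two forming bonds have come 26% of their way at the transition state (early under 40%, late over 60%), which makes it early; the place on the way, in per cent of the stretch, is a second measure.

How do C7-O8 and N1-C6 stand at the close of the stretch in which the bonds change? At 100% of the stretch of the path in which the bonds change, the electronic energy at B3LYP-D3(BJ)/def2-SVP in the gas phase is 29.0 kcal/mol below the complex of the two partners, with C7-O8 at 1.41 Å (bond order 0.98), N1-C6 at 1.58 Å (0.91). The point at 100% of that stretch is not the path's end: its energy stands 13.3 kcal/mol above the minimum at the product end of the path. The step has a reaction energy of -42.3 kcal/mol at B3LYP-D3(BJ)/def2-SVP in the gas phase, in electronic energy, between the minima at the two ends of the path.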